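Notes to self, walking this cycloaddition from the reactant end. At the start there are two separate molecules: `CC(C)[C:5]#[N+:2][O-:3]`, with the isopropyl group on C5 and a formal plus on N2 and minus on O3, and `CS[CH:1]=[CH2:4]`, whose C1 carries the methylthio group while C4 is the plain methylene end. The product is `CS[C@@H:1]1[O:3][N:2]=[C:5](C(C)C)[CH2:4]1`, a ring of five atoms as drawn.

Reading off the drawings: C5-C4 forms and O3-C1 forms. C5-N2 is drawn triple at the start and double in the ring. C4-C1 drops to a single bond. The oxygen ends up on the carbon that bears sulfur, and the carbon of the nitrile oxide ends up on the methylene end. At the saddle point the reacting atoms C1, O3, N2, C5 and C4 form a ring of five atoms.

Questions to carry along the path. Where in the stretch of bond change does the top of the energy profile sit? How high is it? Do the two new bonds close in step, or does one run ahead of the other? What is left to do near the product end?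

Conventions, so I can read this again later: bond orders are Wiberg bond orders in the IAO basis and charges are IAO charges. For the energies, what follows is electronic energy at B3LYP-D3(BJ)/def2-SVP in the gas phase wherever nothing else is named, with each barrier counted from the complex of the two partners.

Now onto the climb. The things to watch here are the two gaps, from C5 to C4 and from O3 to C1, and how much bond order each already holds. The calculation finds that at 25% of the stretch of the path in which the bonds change the electronic energy at B3LYP-D3(BJ)/def2-SVP in the gas phase is 14.8 kcal/mol above the complex of the two partners, with C5-C4 at 2.20 Å (bond order 0.27), O3-C1 at 2.55 Å (0.15).

Where does the top of the profile sit? On the computed path the transition state lies at 28% of the stretch of the path in which the bonds change. Going by progress of the bonds, judged by how far the bond changes have come, the transition state is early. The height of the saddle comes out as a barrier of 15.0 kcal/mol in electronic energy above the complex of the two partners at B3LYP-D3(BJ)/def2-SVP in the gas phase. Single points on the same geometry give a barrier of 17.7 kcal/mol in electronic energy above the complex of the two partners at ωB97M-V/def2-TZVP//B3LYP-D3(BJ)/def2-SVP in the gas phase.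

Past the top, is there any stop on the way to the ring? In the calculation the path has a single stage.

Next, the product end. What to look at there: whether both ring bonds have reached their final lengths, and where the energy stands relative to the start. The computed path shows that at 96% of the stretch of the path in which the bonds change the electronic energy at B3LYP-D3(BJ)/def2-SVP in the gas phase is 27.1 kcal/mol below the complex of the two partners, with C5-C4 at 1.53 Å (bond order 0.98), O3-C1 at 1.63 Å (0.82).

That leaves the sequence of the two closures. For a marker on each bond, C5-C4 is half changed at 38% of the stretch of the path in which the bonds change, and O3-C1 is half changed at 61% of that stretch. As for the sequence, along the path O3-C1 lags behind C5-C4.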